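The question is which atoms join in `[N-:4]=[N+:8]=[O:2].C[C:9]#[C:7]c1ccc(F)cc1>>C[c:9]1[n:4][n:8][o:2][c:7]1-c1ccc(F)cc1` and what stands at each of them. As drawn, from left to right, this step is a 1,3-dipolar cycloaddition of nitrous oxide to an alkyne. In the alkyne, C9 carries a methyl group and C7 carries a phenyl ring with fluorine para to the alkyne; neither of these carbons bears hydrogen. Nitrous oxide is a chain of three atoms, with N8 in the middle and N4 and O2 at its ends. It is drawn with a negative formal charge on N4, a positive formal charge on N8 and none on O2. The two ends of this chain are the atoms that bond to the alkyne. O2-C7 forms between the oxygen and the carbon with the aryl group, and N4-C9 forms between the end nitrogen and the carbon with the methyl group. The product `C[c:9]1[n:4][n:8][o:2][c:7]1-c1ccc(F)cc1` has a five-membered ring that runs C9, N4, N8, O2, C7 and back to C9, with no formal charge on any atom. O2-N8 and N8-N4 are drawn double in nitrous oxide, C7-C9 is drawn triple in the alkyne, and each of them is a ring bond of the product. Every barrier is taken from the separated molecules; the barriers told here are electronic energies, all at B3LYP-D3(BJ)/def2-SVP; every structure stays as optimised in the gas phase; a solvent model changes the energy alone. The barrier of this step is 26.3 kcal/mol in a conductor-like polarizable continuum model of acetonitrile, 25.6 kcal/mol in the SMD (solvation model based on density) continuum model of acetonitrile; that makes a shift of -0.7 kcal/mol. Among the steps counted for the class, 99 in all, the shift of the barrier has -1.1 kcal/mol as its median and -1.2 kcal/mol to -0.7 kcal/mol as the span of eight in ten; this step belongs to those counted and lies at the upper edge of that span. Turning to a further step of this class, the barrier in the conductor-like model of acetonitrile less 1.1 kcal/mol serves as the estimate of the one in the SMD model of acetonitrile, the margin being 0.4 kcal/mol, the farthest that the span runs from its median; the margin takes up the spread of the shift: how near a continuum model comes to a real solvent is another matter. This step's barrier by the rule is 26.3 kcal/mol less 1.1 kcal/mol, which is 25.2 kcal/mol; in the SMD model of acetonitrile the calculation finds 25.6 kcal/mol, a distance of 0.4 kcal/mol, inside the margin; the barrier in the conductor-like model of acetonitrile, left as it is, lies 0.7 kcal/mol from the value computed in the SMD model of acetonitrile.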